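`C[S@:5](=[O:6])[CH2:3]/[CH:9]=[CH:1]/c1ccccn1`

C1-O6 and C3-S5 are the bonds to be made and broken in `C[S@:5](=[O:6])[CH2:3]/[CH:9]=[CH:1]/c1ccccn1>>C[S:5][O:6][C@H:1](c1ccccn1)[CH:9]=[CH2:3]`. The step drawn here, read from left to right, is a [2,3]-sigmatropic rearrangement of an allylic sulfoxide or selenoxide (the Mislow-Evans type). The reactant, `C[S@:5](=[O:6])[CH2:3]/[CH:9]=[CH:1]/c1ccccn1`, is a sulfoxide whose sulfur, S5, is a stereocentre as drawn and carries a methyl group, the oxygen O6 and the methylene carbon C3. C3 is joined to C9, and C9 is joined to C1 by a double bond drawn trans. C1 carries a hydrogen and a pyridine ring, attached through the ring carbon next to the ring nitrogen. The product, `[CH2:3]=[CH:9][C@H:1]([O:6][S:5]C)c1ccccn1`, is a sulfenate ester, in which O6 links S5 to C1 and S5 has two neighbours, O6 and the methyl carbon. On the product side, C1-O6 is the new bond and C3-S5 is gone. C1-C9 drops to a single bond, C9-C3 rises to a double bond, and S5-O6 drops to a single bond. C3 is the methylene end of a vinyl group made up of C9 and C3. C1 is the stereocentre of the product, bearing O6, C9, a hydrogen and the pyridine ring, and S5 is drawn with no stereo mark. All energies are electronic energies in the gas phase; reaction energies are differences between the reactant and the product, each at its lowest located minimum; the geometries come from B3LYP-D3(BJ)/def2-SVP and stay the same at both levels. This step's reaction energy reads -4.4 kcal/mol at B3LYP-D3(BJ)/def2-SVP and 7.9 kcal/mol at B3LYP-D3(BJ)/def2-TZVP: a shift of +12.3 kcal/mol; the two levels give the reaction energy opposite signs. Over 139 counted steps of this class, shifts run from +6.5 kcal/mol to +13.0 kcal/mol in eight cases of ten, with a median of +11.6 kcal/mol; this step, one of those counted, lies inside that span. For a further step of this class, the reaction energy at B3LYP-D3(BJ)/def2-TZVP is estimated as the one at B3LYP-D3(BJ)/def2-SVP plus 11.6 kcal/mol, give or take 5.1 kcal/mol, that span's farthest reach from its median; that margin is on the change of level alone. Worked on this step, -4.4 kcal/mol plus 11.6 kcal/mol makes 7.2 kcal/mol; the calculation at B3LYP-D3(BJ)/def2-TZVP has 7.9 kcal/mol; the two values lie 0.7 kcal/mol apart, inside the margin.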